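The bonds to be made and broken can be read from `CC(C)(C)O[C:1]1=[C:6](Cl)[C@H:4]2CC[C@@H:5]1[C:8]2=[O:3]>>CC(C)(C)O[C:1]1=[CH:5]CC[CH:4]=[C:6]1Cl.[C-:8]#[O+:3]`: C4-C8 and C5-C8 break, and no bond forms between atoms that start apart. Both breaking bonds belong to the carbonyl carbon C8, which bridges C4 and C5 across a six-membered ring built from C1, C6, C4, C5 and two methylene carbons. C1 bears the tert-butoxy oxygen, C6 bears the chlorine, and the two ring atoms are joined by a double bond. The step drawn here, read from left to right, is a cheletropic loss of carbon monoxide from a cyclic ketone to a diene. The six-membered ring keeps its atoms, while C8 leaves with O3 as carbon monoxide. In the same step, C6-C1 drops to a single bond, C4-C6 rises to a double bond, C1-C5 rises to a double bond and C8-O3 rises to a triple bond.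

How high is the saddle point between the two sides? From which minimum is that height counted? What becomes of the number when the level of theory changes? Unless something else is named, barriers are counted from the reactant at its lowest located minimum and given in electronic energy, in the gas phase, at ωB97M-V/def2-TZVP//B3LYP-D3(BJ)/def2-SVP. The step faces a 38.0 kcal/mol barrier in electronic energy above the reactant at its lowest located minimum at ωB97M-V/def2-TZVP//B3LYP-D3(BJ)/def2-SVP in the gas phase.

The same saddle point can carry a second number, because the reactant end of the path is a starting point of its own. From that end, the calculation finds a 37.4 kcal/mol barrier in electronic energy above the minimum at the reactant end of the path at ωB97M-V/def2-TZVP//B3LYP-D3(BJ)/def2-SVP in the gas phase.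

The level of theory is the next thing to vary, while the structures stay as they are. Here, one set of structures, the saddle point and the minima on both sides as optimised at B3LYP-D3(BJ)/def2-SVP, gives a barrier in electronic energy above the reactant at its lowest located minimum in the gas phase of 34.6 kcal/mol at B3LYP-D3(BJ)/def2-SVP, 41.5 kcal/mol at PBE0-D3(BJ)/def2-SVP, 40.2 kcal/mol at ωB97X-D/6-311+G(d,p) and 38.0 kcal/mol at ωB97M-V/def2-TZVP. Taken one at a time, going from B3LYP-D3(BJ)/def2-SVP to PBE0-D3(BJ)/def2-SVP//B3LYP-D3(BJ)/def2-SVP, in electronic energy in the gas phase, raises the barrier, counted from the reactant at its lowest located minimum, by 6.9 kcal/mol. Likewise, going from B3LYP-D3(BJ)/def2-SVP to ωB97X-D/6-311+G(d,p)//B3LYP-D3(BJ)/def2-SVP, in electronic energy in the gas phase, raises the barrier, counted from the reactant at its lowest located minimum, by 5.6 kcal/mol.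

What remains is where the step leads: to the diene `CC(C)(C)OC1=CCCC=C1Cl` and carbon monoxide `[C-]#[O+]`. The step carries a reaction energy that comes to 6.9 kcal/mol in electronic energy between the minima at the two ends of the path at B3LYP-D3(BJ)/def2-SVP in the gas phase. It also carries a reaction energy that comes to 5.2 kcal/mol in electronic energy between the minima at the two ends of the path at ωB97M-V/def2-TZVP//B3LYP-D3(BJ)/def2-SVP in the gas phase.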